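As drawn, `CC[O:6][CH2:1][CH:5]1C[CH2:8]1>>CC[O:6][CH:5]1C[CH2:8][CH2:1]1` places an ethoxy oxygen on a methylene carbon, and that methylene carbon on a cyclopropane ring. This step is classed by the bonds that change in it: a carbon-carbon bond forms, a carbon-oxygen bond forms, a carbon-carbon bond breaks and a carbon-oxygen bond breaks; the other members are steps that start from one molecule, taken from two public data sets and computed anew, that share this pattern. The class takes in which changing bonds share an atom and leaves out all else in a structure; in size the members go up to 10 non-hydrogen atoms. The reactant `CC[O:6][CH2:1][CH:5]1C[CH2:8]1` is an ether: O6 bears an ethyl group and the methylene carbon C1, and C1 is bonded to C5, a ring carbon. C5 carries one hydrogen and belongs to the three-membered ring, whose other two members are C8 and an unlabelled methylene carbon. C8 carries two hydrogens and is bonded to C5 and to that unlabelled carbon. The bond O6-C1 breaks, and O6 forms a new bond to C5, the carbon bonded to C1. The ring bond C5-C8 breaks, and C8 forms a new bond to C1. At the saddle point, C1, C8, C5 and O6 make up a ring of four atoms. The product `CC[O:6][CH:5]1C[CH2:8][CH2:1]1` is a cyclobutyl ethyl ether: its new four-membered carbon ring consists of C5, C8, C1 and the unlabelled carbon, C5 now bears the ethoxy oxygen O6 and one hydrogen, and C1 and C8 are neighbouring methylene carbons. Electronic energies in the gas phase, barriers from the minimum at the reactant end of the path; both levels on geometries from B3LYP-D3(BJ)/def2-SVP. From B3LYP-D3(BJ)/def2-SVP to ωB97M-V/def2-TZVP this step's barrier goes from 88.9 kcal/mol to 93.6 kcal/mol: by +4.7 kcal/mol. The class's own record, 95 steps computed alike: a median move of +4.9 kcal/mol, eight of ten from +1.5 kcal/mol to +8.1 kcal/mol: this step lies inside that span. For a next step computed alike expect the barrier at ωB97M-V/def2-TZVP within 3.4 kcal/mol of its barrier at B3LYP-D3(BJ)/def2-SVP plus the class's median: in the class itself that held for eight of ten or more of the steps. This step's own two misses: 4.7 kcal/mol with nothing added, 0.2 kcal/mol with the median added (93.8 kcal/mol against 93.6 kcal/mol); the second is within the allowance. This step belongs to the 95 steps counted.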